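Notes to self, reading the drawing of `Br[C:10]1=[CH:9][C:2](=[O:5])[C:7](=[O:1])[O:3]1` from the groups outward. C10 carries the bromine and the ring oxygen O3, and its double-bond partner C9 carries the only hydrogen. C2 and C7 are two neighbouring carbonyl carbons, with O5 on C2 and O1 on C7. O3 links C7 back to C10, giving a five-membered ring of C10, C9, C2, C7 and O3. C7 therefore has three neighbours: O1, O3 and C2.

The whole step as drawn: `Br[C:10]1=[CH:9][C:2](=[O:5])[C:7](=[O:1])[O:3]1>>Br[C:10]([CH:9]=[C:2]=[O:5])=[O:3].[C-:7]#[O+:1]`.

The step drawn here, read from left to right, is a loss of carbon monoxide from a furan-2,3-dione to an alpha-oxoketene.

Two bonds break, and both are at C7: O3-C7 and C7-C2. With those two gone, C7 keeps O1 as its only neighbour, and the pair leaves as a separate two-atom molecule, `[C-:7]#[O+:1]`. C7-O1, drawn double in the ring, is a triple bond in that molecule, with a formal minus charge on C7 and a formal plus charge on O1.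

The ring is open now, and the bonds of the remaining four heavy ring atoms shift along the chain. O3 stays on C10, and O3-C10 rises to a double bond. C9-C10 drops to a single bond. C2-C9 rises to a double bond. The bromine stays on C10 and the hydrogen stays on C9.

What is new in `[O:5]=[C:2]=[CH:9][C:10](=[O:3])Br` is an open chain with two cumulated double bonds at C2, which now bears only C9 and O5, and an acid bromide carbonyl at C10.

Counted from the reactant at its lowest located minimum; in this class one molecule passes through the saddle point; all at B3LYP-D3(BJ)/def2-SVP in the gas phase, the geometries and harmonic frequencies too. The energy that vibrations keep at absolute zero, the zero-point energy, differs between starting point and saddle point: that difference is added. 17.2 kcal/mol in electronic energy, 14.7 kcal/mol with zero-point energy: a correction of -2.5 kcal/mol. 313 reactions counted for the class: a median correction of -2.8 kcal/mol, four in five between -3.0 kcal/mol and -2.5 kcal/mol. What to try on a further reaction of the class: take off 2.8 kcal/mol, allow a margin of 0.3 kcal/mol; at least four cases in five stayed inside that. Here: 14.4 kcal/mol with the median correction, 14.7 kcal/mol by the calculation: 0.3 kcal/mol apart, inside the margin.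

How often such an estimate holds was counted on some computed cases of the class; for further cases it may hold less often.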